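Let us begin with what the forecaster could see, and what it could not. Put yourself in its seat: you have the structures, the bonds that change, the level and the medium, and you have not one number from the calculation. The reaction as drawn is `FC(F)(F)[C:4]([CH:9]=[C:8]=[O:3])=[O:6].C[C:1](c1ccc(Cl)cc1)=[O:5]>>C[C@@:1]1(c2ccc(Cl)cc2)[O:6][C:4](C(F)(F)F)=[CH:9][C:8](=[O:3])[O:5]1`. As drawn, from left to right, this step is a [4+2] cycloaddition of an alpha-oxoketene with a carbonyl compound to a 1,3-dioxin-4-one. Partner A is `[O:3]=[C:8]=[CH:9][C:4](=[O:6])C(F)(F)F`, which bears O3, C4, O6, C8 and C9, and partner B is `C[C:1](=[O:5])c1ccc(Cl)cc1`, which bears C1 and O5.

What can you read off the drawing? In partner A, O6 is double-bonded to C4, which carries the trifluoromethyl group and is joined to C9. C9 is joined to the ketene carbon C8, and C8 bears O3. In partner B, C1 carries a methyl group and a chlorophenyl ring and is double-bonded to O5. Two bonds form, O6-C1 and C8-O5. As drawn, C4-C9 rises to a double bond, while O6-C4, C9-C8 and C1-O5 each drop to a single bond. The product is a six-membered ring holding two oxygen atoms.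

What would you make of that? The forecaster reasoned that C8 would be strongly electrophilic. It thought the trifluoromethyl group would make that carbon even more electrophilic. It expected a lone pair of O5 to attack C8, so that C8-O5 would be the short bond at the transition state. The forecaster argued that O6 would be a weaker nucleophile and that C1 would be a deactivated target. It concluded that O6-C1 would still be long at that point. The forecaster judged that the chloroaryl group would help C1 only weakly, and it reasoned that the ketone would be a weak partner. From this the forecaster inferred a figure for the free-energy barrier above the complex. The forecaster pictured one bond well formed and the other only beginning, and it concluded that the transition state would be central on the path.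

Now to the calculation. Is there a saddle point to look at? The optimised structure has a single imaginary frequency of 106i cm-1. At the ketene carbon you find a C8-O5 distance of 1.91 Å at the transition state. The forecast of 1.75 Å for C8-O5 came out 0.16 Å too short. At C1 you find an O6-C1 distance of 2.34 Å. The forecast of 2.35 Å for O6-C1 came out 0.01 Å too long, which counts as a hit. For scale, the product has an O6-C1 distance of 1.45 Å at the product end of the path and a C8-O5 distance of 1.38 Å.

How far have the bonds come? Charges are IAO charges and bond orders are Wiberg bond orders in the IAO basis, at B3LYP-D3(BJ)/def2-SVP. The new bonds show C8-O5 with a bond order of 0.33 at the transition state and O6-C1 with a bond order of 0.09. In terms of progress, C8-O5 has made 33% of its change in bond order, and O6-C1 has made 10% of its change in bond order. The two forming bonds have made 21% of their change in bond order on average. The blind forecast that the transition state would be central does not hold: the saddle point is early. At the transition state, C8-O5 is further along than O6-C1. And what moves in the imaginary mode? Of the stretching of the two forming bonds in the imaginary mode, C8-O5 makes up 70%. Among the other bonds on the path, the calculation has C4-C9 with a bond order of 1.25 at the transition state, O6-C4 with a bond order of 1.64 and C9-C8 with a bond order of 1.40.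

How much charge has crossed? Partner B has given up 0.19 e of charge at the transition state, and partner A has taken up 0.19 e of charge at the transition state. The path takes O5 from a charge of -0.44 e on O5 at the reactant end of the path to a charge of -0.38 e on O5 at the transition state. It takes C8 from a charge of 0.53 e on C8 at the reactant end of the path to a charge of 0.49 e on C8 at the transition state. Which pair of frontier orbitals sits closer? The gap from the HOMO of partner A to the LUMO of partner B at B3LYP-D3(BJ)/def2-SVP, 6.0 eV, is larger than the gap from the HOMO of partner B to the LUMO of partner A at B3LYP-D3(BJ)/def2-SVP, 4.8 eV.

Now for the energies. Unless something else is named, an energy here is a free energy (harmonic, 1 M) at ωB97M-V/def2-TZVP on geometries from B3LYP-D3(BJ)/def2-SVP in the gas phase, and a barrier is counted from the complex of the two partners. What does it cost to bend the partners? The electronic distortion energy of partner A at B3LYP-D3(BJ)/def2-SVP in the gas phase, 16.0 kcal/mol, is larger than that of partner B, 3.9 kcal/mol. Against that stands an electronic interaction energy of -24.2 kcal/mol between the two distorted partners at the transition state at B3LYP-D3(BJ)/def2-SVP in the gas phase. The step as a whole comes to a reaction energy of -12.7 kcal/mol in free energy (harmonic, 1 M) between the minima at the two ends of the path at ωB97M-V/def2-TZVP//B3LYP-D3(BJ)/def2-SVP in the gas phase. And how high is the climb? The calculation gives an 11.8 kcal/mol barrier in free energy (harmonic, 1 M) above the complex of the two partners at ωB97M-V/def2-TZVP//B3LYP-D3(BJ)/def2-SVP in the gas phase. The blind forecast of 21.0 kcal/mol for the barrier in free energy (harmonic, 1 M) above the complex of the two partners at ωB97M-V/def2-TZVP//B3LYP-D3(BJ)/def2-SVP in the gas phase came out 9.2 kcal/mol too high.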